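On the board stands `F/[C:8]([CH:2]=[CH2:3])=[CH:9]\COC/[CH:4]=[CH:5]/Cl>>F[C:8]1=[CH:2][CH2:3][C@H:5](Cl)[C@H:4]2COC[C@H:9]12`, and the bonds we have to make are C3-C5 and C9-C4. Nothing in the drawing breaks outright. Let us walk along the chain. C3, C2, C8 and C9 make up a four-carbon unit with two double bonds, and the fluorine is on C8. C4 and C5 carry the third double bond, and the chlorine is on C5. A tether of methylene, oxygen and methylene joins C9 to C4.

Now the bonds that stay but change. C3-C2 drops to a single bond. C8-C9 drops to a single bond. C5-C4 drops to a single bond. C2-C8 rises to a double bond. The product as drawn holds a six-membered carbon ring fused to a five-membered ring that contains the oxygen.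

The step drawn here, read from left to right, is an intramolecular Diels-Alder reaction.

We take the saddle point and the minima on both sides as optimised at B3LYP-D3(BJ)/def2-SVP. Those geometries stay in place for M06-2X/6-31G(d) and M06-2X/def2-TZVP, each a single point on them. The shape of the saddle point is trans. What does each of these two levels do to the barrier of this one saddle point? How high is the barrier at each level? And what is the reaction energy at each?

For the numbers to come, what follows is electronic energy at B3LYP-D3(BJ)/def2-SVP in the gas phase, with each barrier counted from the reactant at its lowest located minimum, wherever nothing else is named.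

Now the shifts, one level at a time. Set against B3LYP-D3(BJ)/def2-SVP, M06-2X/6-31G(d)//B3LYP-D3(BJ)/def2-SVP raises the barrier, counted from the reactant at its lowest located minimum, by 2.5 kcal/mol; both barriers are in electronic energy in the gas phase. With the functional unchanged and the basis set changed, set against B3LYP-D3(BJ)/def2-SVP, M06-2X/def2-TZVP//B3LYP-D3(BJ)/def2-SVP raises the barrier, counted from the reactant at its lowest located minimum, by 4.9 kcal/mol; both barriers are in electronic energy in the gas phase.

Now the barriers themselves, in the same order of levels, with the geometry's own level at the head. The barrier in electronic energy above the reactant at its lowest located minimum in the gas phase, always with the saddle point and the minima on both sides as optimised at B3LYP-D3(BJ)/def2-SVP, comes to 26.8 kcal/mol at B3LYP-D3(BJ)/def2-SVP, 29.3 kcal/mol at M06-2X/6-31G(d) and 31.7 kcal/mol at M06-2X/def2-TZVP.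

We turn to the two ends of the path. The calculation gives a reaction energy of -34.3 kcal/mol at B3LYP-D3(BJ)/def2-SVP in the gas phase, in electronic energy, between the reactant and the product, each at its lowest located minimum. Next comes a reaction energy of -39.7 kcal/mol at M06-2X/6-31G(d)//B3LYP-D3(BJ)/def2-SVP in the gas phase, in electronic energy, between the reactant and the product, each at its lowest located minimum. Then we write down a reaction energy of -34.3 kcal/mol at M06-2X/def2-TZVP//B3LYP-D3(BJ)/def2-SVP in the gas phase, in electronic energy, between the reactant and the product, each at its lowest located minimum.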